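Question: for the step `C/[CH:2]=[O+:3]/[O-:6].CO/[CH:7]=[CH:5]/[N+](=O)[O-]>>CO[C@@H:7]1[C@H:2](C)[O:3][O:6][C@H:5]1[N+](=O)[O-]`, how high is the barrier, how long are the two forming bonds at the transition state, and where on the path does that transition state lie?

The forecaster could see the structures, the bonds that change, the level and the medium, and it could see no number of the calculation. As drawn, from left to right, this step is a 1,3-dipolar cycloaddition of a carbonyl oxide to an alkene. Partner A is `C/[CH:2]=[O+:3]/[O-:6]`, which bears C2, O3 and O6, and partner B is `CO/[CH:7]=[CH:5]/[N+](=O)[O-]`, which bears C5 and C7. Two bonds form: C2-C7 joins the carbon of partner A to the carbon of partner B that bears the methoxy group, and O6-C5 joins the terminal oxygen of partner A to the carbon that bears the nitro group. In the same step C2-O3 drops to a single bond, and C7-C5 drops to a single bond. The drawn product carries a five-membered ring with two oxygen atoms side by side.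

The forecaster reasoned that O6 would act as a strongly nucleophilic end and C2 as an electrophilic one. It reasoned that the methoxy group on C7 and the nitro group on C5 would polarise the alkene, leaving the electron density on C5. The forecaster judged that C2 meeting C7 and O6 meeting C5 would fall short of the most natural electronic match. That pairing should lift the barrier somewhat. The forecaster argued that a very reactive dipole and a strongly exothermic closure should still keep the barrier down. For the geometry, the forecaster reasoned that positive character developing at C7 would be stabilised by the methoxy oxygen. It expected electron density pushed onto C5 to spread into the nitro group. From this charge pattern the forecaster inferred that C2-C7 would be the shorter contact and that O6-C5 would stay long. The forecaster concluded that a strongly exothermic step of this kind should have its transition state early on the path.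

The computed saddle point has a single imaginary frequency of 354i cm-1, and the path runs in one stage. Barriers are counted from the complex of the two partners; unless something else is named they are given in electronic energy, in the gas phase, at ωB97M-V/def2-TZVP//B3LYP-D3(BJ)/def2-SVP. For the climb to that saddle point the calculation gives a barrier in electronic energy above the complex of the two partners at ωB97M-V/def2-TZVP//B3LYP-D3(BJ)/def2-SVP in the gas phase that comes to 15.0 kcal/mol. The blind forecast of 9.5 kcal/mol for the barrier in electronic energy above the complex of the two partners at ωB97M-V/def2-TZVP//B3LYP-D3(BJ)/def2-SVP in the gas phase was 5.5 kcal/mol too low. The whole step comes with a -44.1 kcal/mol reaction energy in electronic energy between the minima at the two ends of the path at ωB97M-V/def2-TZVP//B3LYP-D3(BJ)/def2-SVP in the gas phase.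

Now the geometry of the two new bonds. The optimised saddle point has a C2-C7 distance of 2.17 Å at the transition state. The forecast of 2.10 Å for C2-C7 was 0.07 Å too short, which counts as a hit. The oxygen end of the dipole stands at an O6-C5 distance of 2.17 Å. The forecast of 2.40 Å for O6-C5 was 0.23 Å too long. The product has a C2-C7 distance of 1.54 Å at the product end of the path and an O6-C5 distance of 1.37 Å.

Turning to the frontier orbitals of the partners, the gap from the HOMO of partner A to the LUMO of partner B at B3LYP-D3(BJ)/def2-SVP, 4.1 eV, is smaller than the gap from the HOMO of partner B to the LUMO of partner A at B3LYP-D3(BJ)/def2-SVP, 5.5 eV. The bond orders are of Wiberg's kind, in the IAO basis and the charges are IAO charges, at B3LYP-D3(BJ)/def2-SVP. Across the two partners, partner A has taken up 0.03 e of charge at the transition state. O6 holds -0.50 e on O6 at the reactant end of the path and -0.37 e on O6 at the transition state. C5 holds -0.22 e on C5 at the reactant end of the path and -0.08 e on C5 at the transition state.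

What remains is the position of the saddle point on the path. The two new bonds show a bond order of 0.33 for C2-C7 and a bond order of 0.28 for O6-C5. The two drawn double bonds of the partners show a bond order of 1.28 for C2-O3 and a bond order of 1.42 for C7-C5. C2-C7 stands at 35% of its change in bond order, and O6-C5 stands at 25% of its change in bond order. The two forming bonds have made 30% of their change in bond order on average, with a synchronicity of 0.83 at the transition state. The blind forecast that the transition state would be early holds: the saddle point is early.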